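The forecaster could see the structures, the list of bonds that change, the level and the medium. It could see no energy, no length and no bond order from the calculation. What lay before it was this step: `O=[C:7]([N:6]=[N+:8]=[N-:3])[c:1]1ccccc1Oc1ccccc1>>[N:3]#[N:8].O=[C:7]=[N:6][c:1]1ccccc1Oc1ccccc1`. As drawn, from left to right, this step is a Curtius rearrangement.

What do the drawn structures show? On the left, the carbonyl carbon C7 bears the azide chain through N6, with N8 and N3 at its far end. C7 is also joined to the ring carbon C1. The ring carbon next to C1 bears a phenoxy group. On the right, N8 and N3 have left as dinitrogen, and C1 is joined to N6. C7 is now the central carbon of an isocyanate. So C1-C7 breaks, N6-N8 breaks, and C1-N6 forms.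

What did the forecaster make of this? It reasoned that the ring would bridge between C7 and N6 through C1. The forecaster judged that the ortho oxygen should give electrons to the ring and make it a somewhat better migrating group. It expected a barrier like that of a carbonyl azide that rearranges on gentle heating, with a small reduction for the oxygen. The forecaster reasoned that the bridging ring would keep C1-C7 partly bonded, so that bond should be stretched only moderately. It expected C1-N6 to be still long at the saddle point. The forecaster reasoned that the exchange of bond order along the migration would stand near the middle of its course, and it concluded that the transition state would be central.

How high is the barrier? For the energies, the level is ωB97M-V/def2-TZVP//B3LYP-D3(BJ)/def2-SVP in the gas phase and the energies are given in electronic energy, unless something else is named; a barrier is counted from the reactant at its lowest located minimum. The calculation arrives at a barrier of 28.5 kcal/mol in electronic energy above the reactant at its lowest located minimum at ωB97M-V/def2-TZVP//B3LYP-D3(BJ)/def2-SVP in the gas phase. The blind forecast of 26.0 kcal/mol for the barrier in electronic energy above the reactant at its lowest located minimum at ωB97M-V/def2-TZVP//B3LYP-D3(BJ)/def2-SVP in the gas phase lies 2.5 kcal/mol under the calculated value.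

What lies on the far side of that barrier? Next comes a -57.5 kcal/mol reaction energy in electronic energy between the separate, relaxed molecules of the two sides at ωB97M-V/def2-TZVP//B3LYP-D3(BJ)/def2-SVP in the gas phase.

What lengths does the saddle point have? The bond from the ring to the carbonyl carbon starts with C1-C7 measuring 1.49 Å at the reactant end of the path. The optimised saddle point has C1-C7 measuring 1.55 Å at the transition state. The forecast of 1.70 Å for C1-C7 is 0.15 Å longer than the calculated value and counts as a hit.

And the new bond from the ring to nitrogen? The saddle point holds C1-N6 measuring 2.11 Å. The forecast of 1.95 Å for C1-N6 is 0.16 Å shorter than the calculated value. The path ends with C1-N6 measuring 1.39 Å at the product end of the path.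

What of the bond to the departing nitrogen? The path opens with N6-N8 measuring 1.24 Å at the reactant end of the path and passes through N6-N8 measuring 1.76 Å at the transition state.

Lengths are one measure, and bond orders are another. Here charges are IAO charges and bond orders are Wiberg bond orders in the IAO basis, at B3LYP-D3(BJ)/def2-SVP. The computed saddle point has C1-N6 with a bond order of 0.19 at the transition state, C1-C7 with a bond order of 0.81 and N6-N8 with a bond order of 0.52. On the side of the two new groups stand C7-N6 with a bond order of 1.40 and N8-N3 with a bond order of 2.85. The departing nitrogen N8 goes from N8 with a charge of 0.36 e at the reactant end of the path to N8 with a charge of 0.15 e at the transition state.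

Which motion carries the molecule over the saddle point? That mode has a single imaginary frequency of 584i cm-1. Of the stretching of the three forming and breaking bonds in the imaginary mode, N6-N8 makes up 70%. Of the stretching of the three forming and breaking bonds in the imaginary mode, C1-N6 makes up 29%. Of the stretching of the three forming and breaking bonds in the imaginary mode, C1-C7 makes up 1%. The path has a single stage.

Where on the path does the saddle point stand? C1-N6 has made 17% of its change in bond order at the transition state. C1-C7 has made 21% of its change in bond order. N6-N8 has made 64% of its change in bond order. On average the three forming and breaking bonds stand at 34% of their change in bond order. The blind forecast that the transition state would be central does not hold: the saddle point is early.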